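Let us begin with the groups that sit on the reacting atoms, and you can read them all from the reaction as drawn: `O=[N+]([O-])c1cccc([C:1]#[N+:3][O-:7])c1.COC(=O)[C:9]#[C:4]C(F)(F)F>>COC(=O)[c:9]1[o:7][n:3][c:1](-c2cccc([N+](=O)[O-])c2)[c:4]1C(F)(F)F`. What stands on the left? One molecule is a nitrile oxide: it carries the chain C1, N3, O7, with a triple bond between C1 and N3, a positive formal charge on N3 and a negative formal charge on O7. C1 bears a benzene ring, and that ring carries a nitro group meta to C1. The other molecule is an alkyne with the triple bond C4-C9. C9 bears the methyl ester group, and C4 bears the trifluoromethyl group.

Now, which atoms end up joined? Read the product: O7 is bonded to C9, and C1 is bonded to C4. The ring on the right holds O7, N3, C1, C4 and C9, five atoms in all. Where do the groups end up? The ester group stays on C9, next to O7. The trifluoromethyl group stays on C4, between C9 and C1. The nitrophenyl group stays on C1, next to N3. You can also check the balance for yourself: every atom of both reactants stands in the product, and the formal charges on N3 and O7 are gone. Two bonds form, C1-C4 and O7-C9, in the same step. At the saddle point the reacting atoms form a ring of five atoms.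

How high is this step?

No structure was relaxed in a solvent: each number there rests on single points at the gas-phase geometries and is set against the gas phase; energies are electronic, at B3LYP-D3(BJ)/def2-SVP, the barrier counted from the complex of the two partners; 0.5 kcal/mol or less counts as about the same. For the step as drawn, the calculation gives a barrier of 17.5 kcal/mol in the gas phase. Acetonitrile lowers the barrier by 1.4 kcal/mol in the conductor-like model and lowers it by 1.3 kcal/mol in SMD. Toluene lowers the barrier by 0.7 kcal/mol in the conductor-like model and lowers it by 0.8 kcal/mol in SMD. Of the two solvents in the conductor-like model, acetonitrile gives the lower barrier, by 0.7 kcal/mol. The charges are IAO charges. The labelled atoms are C1, N3 and O7 of the nitrile oxide and C4 and C9 of the alkyne, and at them C1-C4 and O7-C9 form, while C1-N3 and C4-C9, triple bonds as drawn on the left, are ring bonds of the product. At the transition state the labelled atoms bear about as much charge, signs aside, as at the reactant end of the path. Take 100 steps computed alike whose labelled atoms bear about as much charge, signs aside, at the transition state: acetonitrile in the conductor-like model lowers the barrier in 48 of them, leaves it about the same in 35 and raises it in 17; this step is among the 48 with the lower barrier; in SMD acetonitrile lowers this step's barrier.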